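`CO[C:2]([CH:8]=[CH2:3])=[CH2:7].O=C1NC(=O)[CH:1]=[CH:6]1`

Ring of atoms where the bonds change, six of them at the saddle point: C3, C8, C2, C7, C1 and C6, in `CO[C:2]([CH:8]=[CH2:3])=[CH2:7].O=C1NC(=O)[CH:1]=[CH:6]1>>CO[C:2]1=[CH:8][CH2:3][C@H:6]2C(=O)NC(=O)[C@H:1]2[CH2:7]1`. The step drawn here, read from left to right, is a Diels-Alder reaction. The left molecule is the diene, a four-carbon chain running C7, C2, C8, C3, with methylene ends at C7 and C3, one hydrogen on C8 and a methoxy group on C2. The right molecule is maleimide, a five-membered ring in which the nitrogen bears a hydrogen and stands between two carbonyl groups. Its other two ring atoms are C6 and C1, joined by a double bond, each bearing one hydrogen and one carbonyl carbon. Two bonds form: C3-C6 forms and C7-C1 forms. C3-C8 drops to a single bond, C2-C7 drops to a single bond, C6-C1 drops to a single bond, and C8-C2 rises to a double bond. The transition state is endo. New in the product: a six-membered carbon ring fused to the imide ring, with its double bond at the methoxy-bearing C2. In this class two molecules meet at the saddle point; level, geometries and harmonic frequencies: B3LYP-D3(BJ)/def2-SVP, gas phase; both barriers count from the separated molecules. Vibrations keep half a quantum each even at absolute zero: the zero-point energy; its change on the way to the saddle point goes into the barrier. This step's barrier goes from 4.7 kcal/mol in electronic energy to 6.4 kcal/mol with zero-point energy: by +1.7 kcal/mol. +1.7 kcal/mol is the median correction over 3,922 of the class's steps, and +1.3 kcal/mol to +2.1 kcal/mol holds four in five of them; the step told here lies inside that range. An estimate for a further step of the class: its electronic barrier and 1.7 kcal/mol on top, give or take 0.4 kcal/mol; at least four counted steps in five bear that out. Applied here the rule yields 6.4 kcal/mol, the calculation 6.4 kcal/mol; that leaves 0.0 kcal/mol, which is inside the margin. This step's electronic barrier is better taken from ωB97M-V/def2-TZVP, which on the same geometries gives 12.4 kcal/mol.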